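How far off was a forecast made from the structures of a reaction alone?

The forecaster could see the structures and the bonds that change, but it could see none of the calculation's numbers. This is what it had in front of it: `c1cc(cc2c1c(c(-c1ccccc1)[c:1](n2)[O-:4])OCc1ccncc1)Cl.C=C[CH2:7][Br:3]>>C=C[CH2:7][O:4][c:1]1nc2cc(Cl)ccc2c(c1-c1ccccc1)OCc1ccncc1.[Br-:3]`. Let us read that drawing together.

The change drawn is an SN2 attack on an alkyl halide by an aryloxide.

On the left, C1 is a ring carbon next to the ring nitrogen, and it carries O4, which bears the formal negative charge. The ring carbon on the other side of C1 bears a phenyl group. In the allyl bromide, C7 sits between the vinyl group and Br3. O4-C7 forms and C7-Br3 breaks, and Br3 leaves as bromide.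

Now for the reasoning, with only that drawing to go on. The forecaster reasoned that a bare anion should be a very reactive nucleophile. It thought the charge on O4 would spread into the ring nitrogen and the ring system. The forecaster judged that this spreading would make O4 a weaker nucleophile. The forecaster expected the vinyl group to help by overlapping with the breaking and forming bonds. It reasoned that joining two molecules would cost free energy, so the barrier should be positive. The forecaster argued that a strong carbon-oxygen bond and a stable bromide ion should make the reaction clearly exergonic. The transition state should then be fairly early. C7-Br3 should be stretched only moderately there, and O4-C7 should stay well beyond its final length.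

Now for the calculation, one item at a time.

The energies and structures were produced by OrbMol v2 (a neural network potential).

Gas-phase free energy (low modes treated after Grimme, at 298 K and 1 atm) is meant, measured from the isolated molecules, unless noted.

How high is the step, then? The calculation assigns it a 16.0 kcal/mol barrier. The blind guess of 7.0 kcal/mol for the barrier proved 9.0 kcal/mol too low. The path was followed from a single starting conformer.

GFN2-xTB supplied both the charges and the Wiberg bond orders.

With those two measures defined, the saddle point has an O4-C7 bond order of 0.29 at the saddle point and a C7-Br3 bond order of 0.48. Beside them stands an O4-C1 bond order of 1.42. The substrate has given up charge at the transition state, and the allyl bromide has taken up charge at the transition state.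

Now take the breaking bond. The allyl bromide has a C7-Br3 distance of 1.98 Å at the reactant end. The optimised structure of the saddle point has C7-Br3 of length 2.47 Å at the saddle. The forecast of 2.30 Å for C7-Br3 turned out 0.17 Å too short.

The new bond remains. The product has O4-C7 measuring 1.45 Å at the product end of the path. The saddle point shows O4-C7 at 2.05 Å at the saddle point. The forecast of 2.08 Å for O4-C7 turned out 0.03 Å too long. The potential was built to copy ωB97M-V/def2-TZVPD.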